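What sits at the reacting atoms in `C[BH-:7](C)[N+:8](C)=[CH2:9]>>C[B:7](C)[N:8](C)[CH3:9]`? On the left, B7 carries two methyl groups and the hydrogen H7, N8 carries one methyl group, and C9 is a methylene end with two hydrogens, joined to N8 by a double bond.

The step drawn here, read from left to right, is a hydride shift from boron to carbon in the Lewis adduct of a borane and an imine. The step starts from the Lewis adduct of the borane and the imine, and the B-N bond stays; the saddle point and the path are computed here for that adduct alone, in the gas phase.

Which bonds change between these atoms? H7 leaves B7 and passes to C9: the B7-H7 bond breaks and the H7-C9 bond forms. C9-N8 drops to a single bond.

What does each molecule carry in formal charge and in bonds? The reactant has a negative formal charge on B7, with four bonds there, and a positive formal charge on N8. The product bears no formal charge. In it, B7 has three bonds, to its two methyl groups and to N8, and C9, with three hydrogens, is a methyl group on N8.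

Every barrier here is an electronic energy at B3LYP-D3(BJ)/def2-SVP; each barrier stands above the reactant at its lowest located minimum; the geometries are those optimised in the gas phase, and a solvent model enters by single-point energies on them. This step's barrier stands at 28.3 kcal/mol in the gas phase and at 31.2 kcal/mol in a conductor-like polarizable continuum model of acetonitrile, a shift of +2.9 kcal/mol with the change of medium. In the class as counted, 108 steps, the shift of the barrier has +2.7 kcal/mol as its median and +1.9 kcal/mol to +3.3 kcal/mol as the span of eight in ten; this step belongs to those counted and lies within that span. When a further step of the class is taken up, add 2.7 kcal/mol to the value in the gas phase, and the result estimates that step's barrier in the conductor-like model of acetonitrile; that estimate has a margin of 0.8 kcal/mol (so far does the span reach from its median); the margin is on the shift alone, not on how true the continuum model is. With this step's own numbers the rule reads 28.3 kcal/mol plus 2.7 kcal/mol, or 31.0 kcal/mol; the barrier computed in the conductor-like model of acetonitrile is 31.2 kcal/mol; the gap, 0.2 kcal/mol, lies inside the margin; the barrier in the gas phase, left as it is, lies 2.9 kcal/mol from the value computed in the conductor-like model of acetonitrile.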